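The question: how high is the barrier when `C[C@H:4](Br)[C:8](=[O:3])[CH:6]=[N+:9]=[N-:5]` loses dinitrogen and gives `C[C@H](Br)C=C=O`, and what does the transition state look like?

The forecaster saw only the structures, the bonds that change, the level and the medium, with no number of the calculation. In the drawing, C8 is the carbonyl carbon, joined to O3, C4 and C6. C6 carries the diazo nitrogens N9 and N5, and C4 carries a methyl group and a bromine. C4-C6 forms, while C4-C8 and C6-N9 break. N9 and N5 leave as dinitrogen, with N9-N5 rising to a triple bond, and C8-C6 rises to a double bond in the ketene.

The forecaster reasoned that dinitrogen would leave C6 while C4 migrated from C8 to C6, with no discrete carbene on the way. It argued that the large driving force would push the transition state toward the reactant side. It also reasoned that the loss of C6-N9 would have to be paid for before C4 could gain much bonding to C6. The forecaster concluded that these two influences would balance in a central transition state. It pictured C4-C8 as stretched beyond a normal single bond but unbroken, and it pictured C4-C6 as only loosely forming. The forecaster reasoned that a secondary carbon should migrate readily because it could stabilise partial positive character. It thought the bromine on that carbon would counteract this and leave an ordinary migratory aptitude. It reasoned that this aptitude and the cost of stretching C6-N9 would fix the barrier.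

Now to the calculation. Throughout, the level is ωB97M-V/def2-TZVP//B3LYP-D3(BJ)/def2-SVP in the gas phase and the energies are given in electronic energy, unless something else is named; a barrier is counted from the minimum at the reactant end of the path. The step costs a barrier of 35.2 kcal/mol in electronic energy above the minimum at the reactant end of the path at ωB97M-V/def2-TZVP//B3LYP-D3(BJ)/def2-SVP in the gas phase. The blind forecast of 29.0 kcal/mol for the barrier in electronic energy above the minimum at the reactant end of the path at ωB97M-V/def2-TZVP//B3LYP-D3(BJ)/def2-SVP in the gas phase came out 6.2 kcal/mol too low. The same path delivers a reaction energy in electronic energy between the minima at the two ends of the path at ωB97M-V/def2-TZVP//B3LYP-D3(BJ)/def2-SVP in the gas phase that comes to -35.4 kcal/mol.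

Next comes the geometry. The migrating carbon starts with a C4-C8 distance of 1.53 Å at the reactant end of the path, and the saddle point has a C4-C8 distance of 1.62 Å at the transition state. The forecast of 1.72 Å for C4-C8 came out 0.10 Å too long, which counts as a hit. On the new bond the optimised structures have a C4-C6 distance of 1.49 Å at the product end of the path and a C4-C6 distance of 2.20 Å at the transition state. The forecast of 2.05 Å for C4-C6 came out 0.15 Å too short, which counts as a hit. For the bond to nitrogen the path runs from a C6-N9 distance of 1.31 Å at the reactant end of the path to a C6-N9 distance of 2.19 Å at the transition state.

What remains is the look of the saddle point. It has a single imaginary frequency of 305i cm-1, and C6-N9 makes up 70% of the stretching of the three forming and breaking bonds in the imaginary mode. The bond orders are of Wiberg's kind, in the IAO basis and the charges are IAO charges, at B3LYP-D3(BJ)/def2-SVP. The three bonds show a C4-C6 bond order of 0.18 at the transition state, a C4-C8 bond order of 0.77 and a C6-N9 bond order of 0.22. C6-N9 stands at 84% of its change in bond order, while C4-C6 stands at 17% of its change in bond order and C4-C8 stands at 20% of its change in bond order. The path runs in one stage, and along the path C6-N9 changes before C4-C6. On average the three forming and breaking bonds stand at 40% of their change in bond order at the transition state, and the structure has a synchronicity of 0.46 at the transition state. The blind forecast that the transition state would be central holds: the transition state is central.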